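Both reactions join a ketene to the same aldehyde, `[O:6]=[CH:3]c1cccs1`, whose carbonyl carbon C3 bears the thiophene ring and a hydrogen. The ketene is `O=[C:2]=[CH:4]Br` in the bromo member and `O=[C:2]=[CH:4]Cl` in the chloro member: C2 is the central carbon, double-bonded to oxygen, and C4 is the terminal carbon, bearing one hydrogen and the halogen. That halogen is the one change, and it sits directly on an atom that gains a bond. C4-C3 forms and C2-O6 forms in the same step, while C4-C2 drops to a single bond and C3-O6 drops to a single bond. The product of each member is a ring of four atoms, with the halogen and the thiophene ring on neighbouring carbons.

From the structures, the forecaster reasoned that the halogen would withdraw electron density from the ketene by induction and would make C2 more electrophilic toward the aldehyde oxygen. It thought that chlorine would do this the more strongly. It argued that the size of bromine would raise the barrier through contact with the thiophene ring. The forecaster expected these two influences to point the same way. It concluded that the chloro member would have the lower barrier, and it put a figure on the gap.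

The level is ωB97M-V/def2-TZVP//B3LYP-D3(BJ)/def2-SVP in the gas phase and the energies are given in electronic energy, unless something else is named; a barrier is counted from the separated molecules. The blind forecast that the chloro member would have the lower barrier holds: the barrier in electronic energy above the separated molecules at ωB97M-V/def2-TZVP//B3LYP-D3(BJ)/def2-SVP in the gas phase for the chloro member, 19.0 kcal/mol, is lower than that for the bromo member, 20.6 kcal/mol. On the size of the difference, the blind forecast of 1.5 kcal/mol for the gap by which the chloro member would lie below the other, both barriers taken in electronic energy above the separated molecules at ωB97M-V/def2-TZVP//B3LYP-D3(BJ)/def2-SVP in the gas phase, came out 0.1 kcal/mol too small, which counts as a hit. Set member against member, the barrier in electronic energy above the separated molecules at ωB97M-V/def2-TZVP//B3LYP-D3(BJ)/def2-SVP in the gas phase of the chloro member lies 1.6 kcal/mol below that of the bromo member.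

The halogen stands on C4. The bond to ask about next is C4-C3, beside C2-O6 at the central carbon. The bond orders are of Wiberg's kind, in the IAO basis and the charges are IAO charges, at B3LYP-D3(BJ)/def2-SVP. Taking the members in turn, at the transition state of the bromo member, C4-C3 is less advanced than C2-O6, and at the transition state of the chloro member, C4-C3 is less advanced than C2-O6. The transition state is early in both members. On C4 itself, the charge on C4 at the transition state of the bromo member, -0.38 e, is more negative than that at the transition state of the chloro member, -0.32 e. For the remaining measures of the two transition states, the two members are about the same in the mean share of their change in bond order that the two forming bonds have made, the charge on C2, the charge on C3, the charge on O6 and the synchronicity, all at the transition state. For the step as a whole, the reaction energy in electronic energy between the separate, relaxed molecules of the two sides at ωB97M-V/def2-TZVP//B3LYP-D3(BJ)/def2-SVP in the gas phase for the chloro member, -32.5 kcal/mol, is lower than that for the bromo member, -31.0 kcal/mol. Finally, the barrier in electronic energy above the separated molecules at B3LYP-D3(BJ)/def2-SVP in the gas phase for the chloro member, 11.4 kcal/mol, is lower than that for the bromo member, 13.0 kcal/mol.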